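`COC(OC)/[N:3]=[CH:1]/[CH:2]=[N+:8]=[N-:7]`

A dimethoxymethyl group sits on the imine nitrogen N3, and one hydrogen sits on each of the carbons C1 and C2, in the reaction `COC(OC)/[N:3]=[CH:1]/[CH:2]=[N+:8]=[N-:7]>>COC(OC)[n:3]1[cH:1][cH:2][n:8][n:7]1`. The step drawn here, read from left to right, is a ring closure of an alpha-diazoimine to a 1,2,3-triazole. In the open-chain reactant `COC(/[N:3]=[CH:1]/[CH:2]=[N+:8]=[N-:7])OC`, N3 is double-bonded to C1, and C1 is joined by a single bond to C2, the carbon of the diazo group. That group runs from C2 through N8 to N7, with a formal positive charge on the inner nitrogen N8 and a formal negative charge on the terminal nitrogen N7. The chain of reacting atoms thus has N3 at one end and N7 at the other. The new bond N3-N7 joins these ends and closes a five-membered ring of three nitrogens and two carbons in `COC(OC)[n:3]1[cH:1][cH:2][n:8][n:7]1`. N3-C1 drops to a single bond, and C1-C2 gains double-bond character. N3 now bears the dimethoxymethyl group and the ring neighbours C1 and N7, and the product carries no formal charge. Geometries from B3LYP-D3(BJ)/def2-SVP; on them electronic energies in the gas phase, barriers from the reactant at its lowest located minimum. From B3LYP-D3(BJ)/def2-SVP to ωB97M-V/def2-TZVP this step's barrier goes from 8.0 kcal/mol to 9.7 kcal/mol: by +1.7 kcal/mol. In its class 92 steps are computed alike, median move +2.0 kcal/mol; eight of ten are found in the span from +0.6 kcal/mol to +2.6 kcal/mol: this step lies inside that span. Take the barrier at B3LYP-D3(BJ)/def2-SVP of a next step computed alike and add the median of its class; the barrier at ωB97M-V/def2-TZVP should lie within 1.4 kcal/mol of that: for eight of ten or more of the counted steps the allowance was enough. With nothing added this step's barrier at B3LYP-D3(BJ)/def2-SVP lies 1.7 kcal/mol from the one at ωB97M-V/def2-TZVP; the class's median brings it to 10.0 kcal/mol, which is 0.3 kcal/mol off: within the allowance. This step belongs to the 92 steps counted.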